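`Clc1ccc([C:1]#[N+:3][S-:5])cc1.[CH:2]#[CH:8]`

The carbon C1 of `Clc1ccc([C:1]#[N+:3][S-:5])cc1` carries a para-chlorophenyl ring and no hydrogen; next to it stands N3, with a formal positive charge, and next to that S5, with a formal negative charge. C1 and S5 are the two ends of this three-atom chain, and they are the atoms that take on new partners. The other reactant, `[CH:2]#[CH:8]`, is ethyne: C2 and C8 each bear one hydrogen and are joined by a triple bond. The change as a whole is `Clc1ccc([C:1]#[N+:3][S-:5])cc1.[CH:2]#[CH:8]>>Clc1ccc(-[c:1]2[n:3][s:5][cH:8][cH:2]2)cc1`. As drawn, from left to right, this step is a 1,3-dipolar cycloaddition of a nitrile sulfide to an alkyne.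

Two bonds form. C1-C2 is a new carbon-carbon bond, which joins the aryl-bearing carbon to one alkyne carbon. S5-C8 is a new sulfur-carbon bond, which joins the sulfur end of the chain to the other alkyne carbon. N3 forms no new bond, and the link between nitrogen and sulfur stands on both sides of the arrow. The para-chlorophenyl ring takes no part in the bond changes: its chlorine and its link to C1 appear on both sides unchanged. In a Kekulé drawing of the product, C1-N3 drops from a triple to a double bond, and C2-C8 likewise drops from a triple to a double bond. The formal charges on N3 and S5 are gone, and the product is drawn neutral. The product, `Clc1ccc(-c2ccsn2)cc1`, is an isothiazole: a new five-membered ring of three carbons, one nitrogen and one sulfur, with the para-chlorophenyl ring on the ring carbon beside nitrogen and one hydrogen on each of the other two ring carbons.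

Both barriers are electronic energies in the gas phase, counted from the separated molecules, on geometries from B3LYP-D3(BJ)/def2-SVP. At B3LYP-D3(BJ)/def2-SVP this step's barrier is 6.4 kcal/mol, at B3LYP-D3(BJ)/def2-TZVP 8.2 kcal/mol: a move by +1.8 kcal/mol. That move has a median of +2.4 kcal/mol in its class (298 steps computed alike) and runs from +1.8 kcal/mol to +3.4 kcal/mol in eight of ten: this step lies at the lower edge of that span. A next step of this class computed alike: its barrier at B3LYP-D3(BJ)/def2-SVP plus the class's median, give or take 1.0 kcal/mol, is what to expect at B3LYP-D3(BJ)/def2-TZVP: it held in eight of ten or more of these steps. Held against this step: the sum, 8.8 kcal/mol, lies 0.6 kcal/mol from the barrier at B3LYP-D3(BJ)/def2-TZVP, 8.2 kcal/mol: inside the allowance.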